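Question: which bonds have to be made and broken, and between which labelled atoms, in `[CH2:2]=[S+:4][O-:1].C[C:6](C)=[CH:9]c1cccnc1>>C[C:6]1(C)[CH2:2][S:4][O:1][C@H:9]1c1cccnc1`?

As drawn, from left to right, this step is a 1,3-dipolar cycloaddition of a sulfine (a thiocarbonyl oxide) to an alkene.

Two new bonds have to be made, C2-C6 and O1-C9. What has to be broken is the second bond of each drawn double bond: C2-S4 drops to a single bond, and C6-C9 drops to a single bond. The sulfine `[CH2:2]=[S+:4][O-:1]` is a chain of three heavy atoms: the methylene end C2 is doubly bonded to S4, which carries the formal positive charge, and S4 is singly bonded to O1, which carries the formal negative charge. The alkene `C[C:6](C)=[CH:9]c1cccnc1` has three substituents: C6 bears two methyl groups, and C9 bears one hydrogen and a pyridine ring, attached through the ring carbon meta to the nitrogen. C2 is the end that meets C6, and O1 is the end that meets C9. The product `C[C:6]1(C)[CH2:2][S:4][O:1][C@H:9]1c1cccnc1` holds a new saturated five-membered ring of one sulfur, one oxygen and three carbons. Its formal charges are gone: S4 is neutral and bonded to C2 and O1, C6 is a quaternary carbon, and C9, bearing oxygen, hydrogen and the pyridine ring, is drawn as a stereocentre.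

The two barriers are taken from the separated molecules; one level serves throughout, B3LYP-D3(BJ)/def2-SVP, for geometries and harmonic frequencies too; free energies are for ideal gases at 1 atm each, 298.15 K; in this class two molecules meet at the saddle point. Three terms lead from the electronic barrier to the free energy of activation: zero-point energy, thermal enthalpy, and minus the temperature times the entropy, each as a change. This step has an electronic barrier of 10.5 kcal/mol; in free energy it stands at 25.0 kcal/mol: a correction of +14.5 kcal/mol. At the saddle point the two partners travel and tumble as one body; the free motion that is lost shows in the entropy term, +13.5 kcal/mol by itself. In the 491 steps counted for this class the median correction is +14.9 kcal/mol, four in five from +14.0 kcal/mol to +15.8 kcal/mol; this step's correction lies inside that range. On a further step of the class add 14.9 kcal/mol to the electronic barrier and keep a margin of 0.9 kcal/mol: that held in at least four of five counted steps. Applied here the rule yields 25.4 kcal/mol, the calculation 25.0 kcal/mol; that leaves 0.4 kcal/mol, which is inside the margin. A basis as small as def2-SVP describes oxidised sulfur poorly. With the geometries unchanged, a better level, ωB97M-V/def2-TZVP, gives this step an electronic barrier of 22.5 kcal/mol.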